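`CC(C)C[C:1]1=[CH:3][CH2:5]O[CH2:8]1`

An isobutyl group on C1 and a ring oxygen between C5 and C8 are what sit on or next to the reacting atoms in `CC(C)C[C:1]1=[CH:3][CH2:5]O[CH2:8]1>>CC(C)C[c:1]1[cH:3][cH:5]o[cH:8]1.[H][H]`. The step drawn here, read from left to right, is a loss of dihydrogen from a five-membered ring (a 1,4-elimination across the ring).

The reactant `CC(C)C[C:1]1=[CH:3][CH2:5]O[CH2:8]1` is a dihydrofuran: a five-membered ring of four carbons and one oxygen, with one carbon-carbon double bond, between C1 and C3. C1 carries the isobutyl group and no hydrogen. C3 carries one hydrogen. C5 and C8 are the two methylene carbons of the ring, and each is bonded to the ring oxygen. C5 is also bonded to C3, and C8 to C1. One hydrogen on each of these carbons takes part in the step: H5 on C5 and H8 on C8. The two carbons are not bonded to each other: the oxygen stands between them on one side of the ring, and C1 and C3 on the other.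

Two bonds break: H5-C5 and C8-H8. One new bond forms, H5-H8, and it makes the dihydrogen `[H][H]`, which leaves the ring. Inside the ring, C5-C3 rises to a double bond and C1-C8 rises to a double bond, and C3-C1 drops to a single bond. The new ring in `CC(C)C[c:1]1[cH:3][cH:5]o[cH:8]1` is a furan, in which C5 and C8 each bear one hydrogen and C1 keeps the isobutyl group.

Electronic energies in the gas phase, barriers from the reactant at its lowest located minimum; both levels on geometries from B3LYP-D3(BJ)/def2-SVP. -1.7 kcal/mol: by so much this step's barrier moves from B3LYP/def2-SVP, 52.6 kcal/mol, to B3LYP-D3(BJ)/def2-SVP, 50.9 kcal/mol. Among the 149 steps of its class computed alike the median move is -1.5 kcal/mol; between -2.1 kcal/mol and -0.9 kcal/mol lie eight of ten: this step lies inside that span. Add the class's median to a barrier at B3LYP/def2-SVP: in eight of ten or more of these steps the sum lay within 0.6 kcal/mol of the barrier at B3LYP-D3(BJ)/def2-SVP; on a next step of the class allow for as much. For this step too the sum came within the allowance: 51.1 kcal/mol, 0.2 kcal/mol from its barrier at B3LYP-D3(BJ)/def2-SVP.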